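You begin where the forecaster began. It could see the two structures, the bonds that change, the level, the medium and what was asked, and it could see no number from the calculation. You get the same view, so here is the step as drawn: `[O-:5][C:9](=O)/C=C1\c2c(N(CC3CCCC3)C1=O)cccc2.[CH3:8][Cl:6]>>C(C1CCCC1)N1c2c(cccc2)/C(=C\[C:9]([O:5][CH3:8])=O)C1=O.[Cl-:6]`. The drawing shows a substitution of halide by a carboxylate.

What can you read off this drawing? The carboxylate carbon is C9, its charged oxygen is O5, C8 is the methyl carbon and Cl6 is the chlorine bonded to it. O5-C8 forms and C8-Cl6 breaks, and chloride stands apart in the products.

What did the forecaster make of this? The forecaster pictured O5 attacking C8 from the side opposite chlorine. It reasoned that charge-dipole attraction would hold the two reactants in a stabilised well, and that the barrier would have to climb out of it. The forecaster reasoned that a charge shared across two oxygens would make the carboxylate a weak nucleophile. It thought that charge would have to be gathered onto one oxygen, and that this would cost energy. The new methyl ester bond should be worth more than the carbon-chlorine bond lost, and that gain should offset part of the cost. That balance should fix the barrier, the forecaster concluded. The forecaster argued that a weak nucleophile would need real stretching of the carbon-chlorine bond, and that the forming bond would remain long.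

Now you turn to the calculation. The origin of structures and energies is a neural network potential named OrbMol v2. The zero is the complex of the two partners, in gas-phase electronic energy, save where noted.

So how high does the barrier lie? The computation returns a 17.8 kcal/mol barrier. The blind forecast of 19.0 kcal/mol for the barrier lay 1.2 kcal/mol too high. One initial conformer underlies the barrier.

Next come the bonds. Bond orders (Wiberg) and charges are from GFN2-xTB. How far have they changed at the saddle point? There you find O5-C8 with a bond order of 0.37 at the saddle point, beside C8-Cl6 with a bond order of 0.50. The carboxylate's own bond appears as C9-O5 with a bond order of 1.38. And where has the charge gone? The substrate has given up charge at the saddle point, and the chloromethane has taken up charge at the saddle point.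

What about the lengths? Take the leaving side, where you have a C8-Cl6 length of 1.81 Å at the reactant end of the path and C8-Cl6 measuring 2.28 Å at the saddle. The guess of 2.13 Å for C8-Cl6 came out 0.15 Å too short.

Last, look at the attacking side, and set O5-C8 measuring 1.46 Å at the product end beside O5-C8 of length 1.98 Å at the saddle. The forecast of 1.97 Å for O5-C8 lay 0.01 Å too short. The potential imitates ωB97M-V/def2-TZVPD.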